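Let us begin with what stands on the board: `C[S:8]CC1OCCO1.C=CC[CH2:3][Br:6]>>C=CC[CH2:3][S@+:8](C)CC1OCCO1.[Br-:6]`. On the left, S8 is a neutral sulfur with two carbon neighbours, a methyl group and a methylene group, and that methylene is joined to a five-membered ring holding two oxygens. The other partner is a chain of four carbons. C3 carries Br6 and two hydrogens, and its one carbon neighbour is a methylene that leads on to a terminal alkene. On the right, S8 has three carbon neighbours and a formal positive charge, and bromide stands alone as an anion. So S8-C3 forms and C3-Br6 breaks in the same step.

As drawn, from left to right, this step is a bimolecular alkylation of a sulfide by an alkyl halide to a sulfonium salt.

We have no energies on the board yet, so let us hear what a forecaster expected from these structures alone. The forecaster judged that C3 would act like an ordinary primary alkyl bromide. It reasoned that the alkene would stand too far off to help a positive charge at C3. It thought the ring oxygens would weaken the donor power of sulfur only slightly. The forecaster reasoned that two neutral molecules would have to separate charge before the polar continuum could compensate, and it expected the barrier to come from that. The forecaster argued that sulfonium salts would form reversibly, and it expected the products to lie above the reactants.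

How high is the climb? We fix the convention here: the level is ωB97M-V/def2-TZVP//B3LYP-D3(BJ)/ma-def2-SVP (with p functions on hydrogen) in a conductor-like polarizable continuum model of acetonitrile and the energies are given in electronic energy, unless something else is named; a barrier is counted from the separated molecules; the geometries were optimised in that medium too. The calculation finds a barrier of 19.2 kcal/mol in electronic energy above the separated molecules at ωB97M-V/def2-TZVP//B3LYP-D3(BJ)/ma-def2-SVP (with p functions on hydrogen) in a conductor-like polarizable continuum model of acetonitrile. The blind forecast of 23.0 kcal/mol for the barrier in electronic energy above the separated molecules at ωB97M-V/def2-TZVP//B3LYP-D3(BJ)/ma-def2-SVP (with p functions on hydrogen) in a conductor-like polarizable continuum model of acetonitrile lies 3.8 kcal/mol over the calculated value.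

From where do we count, though? The two partners can also sit together as a complex, and that complex is a starting point of its own. From there we get a barrier of 21.3 kcal/mol in electronic energy above the complex of the two partners at ωB97M-V/def2-TZVP//B3LYP-D3(BJ)/ma-def2-SVP (with p functions on hydrogen) in a conductor-like polarizable continuum model of acetonitrile.

We can also look at the distance between the two starting points with the method that produced the geometries. Counted from the complex of the two partners the barrier in electronic energy at B3LYP-D3(BJ)/ma-def2-SVP (with p functions on hydrogen) in a conductor-like polarizable continuum model of acetonitrile is 3.4 kcal/mol higher than counted from the separated molecules. The depth of the complex is no sharp number here: in a double-zeta basis close partners borrow each other's basis functions, and that lowers both the complex and the transition state by a few kcal/mol against the separated molecules.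

Now we hold the structures still and change only the method. Keeping the structures of the saddle point and of the minima on both sides as B3LYP-D3(BJ)/ma-def2-SVP (with p functions on hydrogen) gave them, the barrier in electronic energy above the separated molecules in a conductor-like polarizable continuum model of acetonitrile is 12.1 kcal/mol at B3LYP-D3(BJ)/ma-def2-SVP (with p functions on hydrogen), 12.7 kcal/mol at B3LYP-D3(BJ)/def2-TZVP, 16.0 kcal/mol at PBE0-D3(BJ)/def2-TZVP and 19.2 kcal/mol at ωB97M-V/def2-TZVP.

Last, we switch the continuum on and compare it with the bare molecules. We start with one medium: going from the gas phase to a conductor-like polarizable continuum model of dichloromethane at B3LYP-D3(BJ)/ma-def2-SVP (with p functions on hydrogen), both on the geometries optimised in a conductor-like polarizable continuum model of acetonitrile, in electronic energy, lowers the barrier, counted from the separated molecules, by 6.7 kcal/mol. Next, going from the gas phase to a conductor-like polarizable continuum model of acetonitrile at B3LYP-D3(BJ)/ma-def2-SVP (with p functions on hydrogen), both on the geometries optimised in a conductor-like polarizable continuum model of acetonitrile, in electronic energy, lowers the barrier, counted from the separated molecules, by 7.6 kcal/mol. And for the third medium, going from the gas phase to a conductor-like polarizable continuum model of water at B3LYP-D3(BJ)/ma-def2-SVP (with p functions on hydrogen), both on the geometries optimised in a conductor-like polarizable continuum model of acetonitrile, in electronic energy, lowers the barrier, counted from the separated molecules, by 7.8 kcal/mol.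

Where does the step lead? We find a reaction energy in electronic energy between the separate, relaxed molecules of the two sides at ωB97M-V/def2-TZVP//B3LYP-D3(BJ)/ma-def2-SVP (with p functions on hydrogen) in a conductor-like polarizable continuum model of acetonitrile that comes to -6.4 kcal/mol. The blind forecast of 4.0 kcal/mol for the reaction energy in electronic energy between the separate, relaxed molecules of the two sides at ωB97M-V/def2-TZVP//B3LYP-D3(BJ)/ma-def2-SVP (with p functions on hydrogen) in a conductor-like polarizable continuum model of acetonitrile lies 10.4 kcal/mol over the calculated value. We read a reaction energy in electronic energy between the minima at the two ends of the path at ωB97M-V/def2-TZVP//B3LYP-D3(BJ)/ma-def2-SVP (with p functions on hydrogen) in a conductor-like polarizable continuum model of acetonitrile that comes to -9.1 kcal/mol. We also get a reaction energy in electronic energy between the minima at the two ends of the path at B3LYP-D3(BJ)/ma-def2-SVP (with p functions on hydrogen) in a conductor-like polarizable continuum model of acetonitrile that comes to -9.4 kcal/mol.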